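Start with what the drawings settle, and with nothing beyond them. The diazo compounds `COC(=O)[C:6](C)=[N+:1]=[N-:8]` and `CC[C:6](C)=[N+:1]=[N-:8]` both carry a methyl group on C6, and each carries a second group there: methoxycarbonyl in one member, ethyl in the other. The partner `C[C:5]#[C:9]Br` serves both members: C9 bears the bromine and C5 bears a methyl group. C6-C9 and N8-C5 form in the same step, and the product has a five-membered ring. The group that varies thus sits directly on C6, an atom that gains a bond.

What does that one change do to the barrier? The drawings hold no energy, so the first thing to examine is an argument from the structures alone. The forecaster reasoned that the filled orbital of the dipole would govern its reactivity toward this alkyne. It reasoned that an ethyl group should leave C6 rich in electrons and keep that orbital high. The forecaster expected the methoxycarbonyl group to pull electron density from C6 and N8, and it expected a wider orbital gap to the alkyne. It argued that the ester member should also give up conjugation energy at C6 on the way to the transition state. The forecaster concluded that the ethyl member would have the lower barrier and estimated by how much.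

Barriers are counted from the separated molecules; unless something else is named they are given in electronic energy, in the gas phase, at ωB97M-V/def2-TZVP//B3LYP-D3(BJ)/def2-SVP. The blind forecast that the ethyl member would have the lower barrier holds: the barrier in electronic energy above the separated molecules at ωB97M-V/def2-TZVP//B3LYP-D3(BJ)/def2-SVP in the gas phase for the ethyl member, 9.8 kcal/mol, is lower than that for the methoxycarbonyl member, 17.7 kcal/mol. On the size of the separation, the blind forecast of 4.0 kcal/mol for the gap by which the ethyl member would lie below the other, both barriers taken in electronic energy above the separated molecules at ωB97M-V/def2-TZVP//B3LYP-D3(BJ)/def2-SVP in the gas phase, came out 3.9 kcal/mol too small. With the ester group exchanged for ethyl on C6, the barrier in electronic energy above the separated molecules at ωB97M-V/def2-TZVP//B3LYP-D3(BJ)/def2-SVP in the gas phase of the ethyl member lies 7.9 kcal/mol below that of the methoxycarbonyl member.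

What do the two transition states look like, bond by bond? The terms need fixing before any bond is judged. By bond order is meant the Wiberg bond order in the IAO basis, at B3LYP-D3(BJ)/def2-SVP. The bond to ask about is C6-C9, which forms at the atom that carries the changed group. How far has it come in each member? The two members are about the same in the mean share of their change in bond order that the two forming bonds have made and the share of its change in bond order that C6-C9 has made, all at the transition state.

The same question goes to N8-C5, the bond that joins the end nitrogen to the alkyne carbon bearing the methyl group. N8-C5 has covered 24% of the way to its product bond order at the transition state of the methoxycarbonyl member, and N8-C5 has covered 19% of the way to its product bond order at the transition state of the ethyl member.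

Where on the path do the saddle points stand? The transition state is early in both members. How evenly do the two new bonds change? The synchronicity at the transition state of the ethyl member, 0.85, is smaller than that at the transition state of the methoxycarbonyl member, 0.93.

And where does the step end, once the ring stands? The reaction energy in electronic energy between the separate, relaxed molecules of the two sides at ωB97M-V/def2-TZVP//B3LYP-D3(BJ)/def2-SVP in the gas phase for the methoxycarbonyl member, -54.8 kcal/mol, is higher than that for the ethyl member, -67.2 kcal/mol.

One last check remains for a sceptic. The barrier in electronic energy above the separated molecules at B3LYP-D3(BJ)/def2-SVP in the gas phase for the ethyl member, 6.4 kcal/mol, is lower than that for the methoxycarbonyl member, 13.7 kcal/mol.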